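`c1cncc([C:4](=[O:8])[SiH3:5])c1`

Student: What exactly changes between the two sides of this step, and what margin do I keep on a further step of its class?

Tutor: C4 bears a pyridine ring and a silyl group, and O8 stands on C4 as well, as this drawing of the step has it: `c1cncc([C:4](=[O:8])[SiH3:5])c1>>c1cncc([C:4][O:8][SiH3:5])c1`. The step drawn here, read from left to right, is a 1,2-shift of silicon from carbon to oxygen in an acylsilane. The reactant is a carbonyl compound. C4 is doubly bonded to O8 and singly bonded to Si5 and to a ring carbon. One ring carbon separates that position from the ring nitrogen, which bears no group of its own. Si5 carries three hydrogens, and O8 has C4 as its one partner. The product is a carbene: C4 is drawn with two bonds, one to O8 and one to the ring, and with no formal charge. Si5-O8 is the new bond, and O8 now bridges C4 and Si5. Si5-C4 is lost. C4-O8 drops to a single bond.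

By reaction energy is meant the difference between the reactant and the product, each at its lowest located minimum; electronic energies in the gas phase are used throughout; both levels are run on one set of geometries, from B3LYP-D3(BJ)/def2-SVP. For this step the calculation gives a reaction energy of 31.4 kcal/mol at B3LYP/def2-SVP and of 33.1 kcal/mol at B3LYP-D3(BJ)/def2-SVP; that is a shift of +1.7 kcal/mol. Over 105 counted steps of this class, the shift has a median of +1.8 kcal/mol, eight of ten from +0.9 kcal/mol to +2.8 kcal/mol; this step, one of those counted, lies inside that span. As to a further step of the class, the class's rule gives that step's reaction energy at B3LYP-D3(BJ)/def2-SVP as the one at B3LYP/def2-SVP plus 1.8 kcal/mol, with a margin of 1.0 kcal/mol, as far as that span reaches from the median; the margin tells how well the one level can stand in for the other in this class, not how accurate either is. On this step: 31.4 kcal/mol plus 1.8 kcal/mol gives 33.2 kcal/mol, against 33.1 kcal/mol at B3LYP-D3(BJ)/def2-SVP, 0.1 kcal/mol away, inside the margin.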